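The structures as drawn come before any energy. In `CCC(=O)[N-:5][N+:8](C)=[CH2:1]` the carbonyl carbon of a propanoyl group sits on N5, which bears the negative formal charge. N8 bears the positive formal charge, carries a methyl group and is joined by a double bond to C1, a methylene end. In `FC[C:6]#[CH:4]` the terminal carbon C4 bears one hydrogen, and C6 carries the fluoromethyl group.

The step as drawn is `CCC(=O)[N-:5][N+:8](C)=[CH2:1].FC[C:6]#[CH:4]>>CCC(=O)[N:5]1[N:8](C)[CH2:1][C:6](CF)=[CH:4]1`. As drawn, from left to right, this step is a 1,3-dipolar cycloaddition of an azomethine imine to an alkyne.

Reading the two sides against each other, C1-C6 forms and N5-C4 forms. C1-N8 drops to a single bond, and C6-C4, drawn as a triple bond among the reactants, stands as a double bond in the product. The product as drawn holds a five-membered ring of N5, N8, C1, C6 and C4, with both formal charges gone. Two questions stay open from the drawings alone. How high does the saddle point between these two sides lie, and how far does that value differ from level to level? And what does the reaction energy come to at each level?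

The saddle point and the minima on both sides were optimised at B3LYP-D3(BJ)/def2-SVP; this is the geometry's own level, and every other level discussed here is a single point on those geometries. Unless something else is named, an energy here is an electronic energy at B3LYP-D3(BJ)/def2-SVP in the gas phase and a barrier is counted from the separated molecules. For this step the calculation finds a barrier of 4.6 kcal/mol above the separated molecules, in electronic energy at B3LYP-D3(BJ)/def2-SVP in the gas phase. The two sides are related by a reaction energy that comes to -68.2 kcal/mol between the separate, relaxed molecules of the two sides, in electronic energy at B3LYP-D3(BJ)/def2-SVP in the gas phase.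

The next level changes the basis set alone. On those geometries the calculation arrives at a barrier of 4.1 kcal/mol above the separated molecules, in electronic energy at B3LYP-D3(BJ)/6-31G(d)//B3LYP-D3(BJ)/def2-SVP in the gas phase. Beside it stands a reaction energy that comes to -68.1 kcal/mol between the separate, relaxed molecules of the two sides, in electronic energy at B3LYP-D3(BJ)/6-31G(d)//B3LYP-D3(BJ)/def2-SVP in the gas phase. Set against the geometry's own level, going from B3LYP-D3(BJ)/def2-SVP to B3LYP-D3(BJ)/6-31G(d)//B3LYP-D3(BJ)/def2-SVP, in electronic energy in the gas phase, moves the barrier, counted from the separated molecules, by 0.5 kcal/mol: the two values count as about the same.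

The level after that keeps this basis set and changes the functional. On the same geometries the saddle point stands at a barrier of 7.0 kcal/mol above the separated molecules, in electronic energy at M06-2X/6-31G(d)//B3LYP-D3(BJ)/def2-SVP in the gas phase. Beside it stands a reaction energy that comes to -70.6 kcal/mol between the separate, relaxed molecules of the two sides, in electronic energy at M06-2X/6-31G(d)//B3LYP-D3(BJ)/def2-SVP in the gas phase. Going from B3LYP-D3(BJ)/def2-SVP to M06-2X/6-31G(d)//B3LYP-D3(BJ)/def2-SVP, in electronic energy in the gas phase, raises the barrier, counted from the separated molecules, by 2.4 kcal/mol.

The remaining level differs from the geometry's own in both functional and basis set. On those geometries the saddle point comes out at a barrier of 9.4 kcal/mol above the separated molecules, in electronic energy at ωB97X-D/6-311+G(d,p)//B3LYP-D3(BJ)/def2-SVP in the gas phase. Beside it stands a reaction energy that comes to -68.1 kcal/mol between the separate, relaxed molecules of the two sides, in electronic energy at ωB97X-D/6-311+G(d,p)//B3LYP-D3(BJ)/def2-SVP in the gas phase. Going from B3LYP-D3(BJ)/def2-SVP to ωB97X-D/6-311+G(d,p)//B3LYP-D3(BJ)/def2-SVP, in electronic energy in the gas phase, raises the barrier, counted from the separated molecules, by 4.8 kcal/mol.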